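Which bonds have to change in `C[C:6]1=[C:5](c2cccc(Cl)c2)[CH2:2][S:7](=O)(=O)[CH2:3]1>>C[C:6]([C:5](c1cccc(Cl)c1)=[CH2:2])=[CH2:3].O=[S:7]=O`? Five of them: C2-S7, C3-S7, C2-C5, C6-C3 and C5-C6. Two are broken, three change order, and none is made between atoms that were apart.

What does the starting ring look like? The reactant `C[C:6]1=[C:5](c2cccc(Cl)c2)[CH2:2][S:7](=O)(=O)[CH2:3]1` is a five-membered ring of one sulfur and four carbons. S7 carries two oxygens, each by a double bond, and is joined to the methylene carbons C2 and C3. C2 is bonded to C5, C3 is bonded to C6, and C5 and C6 share the ring's one carbon-carbon double bond. C5 carries an aryl ring with chlorine at a meta position, and C6 carries a methyl group.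

What leaves the ring? Both bonds from the sulfur to carbon are lost: C2-S7 breaks and C3-S7 breaks. The sulfur departs with its two oxygens as sulfur dioxide, `O=S=O`.

What becomes of the four remaining carbons? They form an open chain running C2, C5, C6, C3, with a methylene carbon at each end. Each end has given up its bond to sulfur and takes up a double bond to its neighbour: C2-C5 rises to a double bond and C6-C3 rises to a double bond. With a double bond to C2 and a bond to the aryl ring, C5 has one valence left for C6, so C5-C6 drops to a single bond.

What is the organic product? It is the diene `[CH2:3]=[C:6](C)[C:5](=[CH2:2])c1cccc(Cl)c1`, with methylene ends at C2 and C3, the aryl ring on C5 and the methyl group on C6. All five bond changes belong to the same step.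

Each number in a solvent rests on single points at the gas-phase geometries, in electronic energy at B3LYP-D3(BJ)/def2-SVP, and is set against the gas phase; the barrier is counted from the minimum at the reactant end of the path; up to 0.5 kcal/mol counts as about the same.

The calculation finds a barrier of 20.5 kcal/mol in the gas phase for the loss of sulfur dioxide from this ring.

With the conductor-like model, acetonitrile raises the barrier by 2.1 kcal/mol; toluene raises it by 1.2 kcal/mol.

With SMD, acetonitrile raises the barrier by 2.4 kcal/mol; toluene raises it by 1.5 kcal/mol.

For each solvent the two continuum models, the conductor-like one and SMD, give barriers within 0.5 kcal/mol of each other.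

The charges are IAO charges.

The labelled atoms are the ring sulfur S7, the methylene carbons C2 and C3, and the alkene carbons C5 and C6, and at them C2-S7 and C3-S7 break, C2-C5 and C6-C3 rise to double bonds, and C5-C6 drops to a single bond.

Signs aside, the labelled atoms bear 0.66 e less charge at the transition state than at the reactant end of the path.

In every 100 steps computed alike whose labelled atoms bear over 0.10 e less charge, signs aside, at the transition state, acetonitrile in the conductor-like model lowers the barrier in 31, raises it in 32 and leaves it about the same in 37: this step belongs to the 32 with the higher barrier; in SMD acetonitrile raises this step's barrier. On the same geometries the more reliable ωB97M-V/def2-TZVP gives this step a gas-phase barrier of 35.1 kcal/mol.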